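A: Start from the drawings. The first member is `C[c:1]1[cH:3][c:2](N)o[n:4]1`, a five-membered ring with a methyl group on C1, a hydrogen on C3 and an amino group bonded directly to C2. C2 also carries the ring oxygen, and that oxygen is joined to N4.

B: And the second member?

A: `C[c:1]1[cH:3][c:2](C(C)(C)N)o[n:4]1`. The same ring and the same methyl group. On C2 there is now a saturated carbon bearing two methyl groups and the amine nitrogen.

B: What happens in the step?

A: C2-N4 forms across the ring, which gives `C[C:1]1=[CH:3][C:2]2(N)O[N:4]12` and `C[C:1]1=[CH:3][C:2]2(C(C)(C)N)O[N:4]12`. The varied group sits on C2, an atom that gains a bond and ends with four single bonds.

B: What would one say from the structures alone?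

A: The forecaster reasoned that an amino nitrogen bonded straight to C2 would feed its lone pair into the ring and stabilize the flat reactant. It reasoned that this conjugation would be switched off once C2 becomes saturated. The forecaster thought the tertiary alkyl group would interact only weakly with the ring, and that its amine would have no direct electronic link to the reacting centre. It therefore expected the 2-aminopropan-2-yl member to have the lower barrier, with a moderate gap.

B: State the convention before any energy.

A: Throughout, energies are given in electronic energy at ωB97M-V/def2-TZVP//B3LYP-D3(BJ)/def2-SVP in the gas phase, unless something else is named, and a barrier is counted from the minimum at the reactant end of the path. On which member comes out below, the blind forecast that the 2-aminopropan-2-yl member would have the lower barrier does not hold: the barrier in electronic energy above the minimum at the reactant end of the path at ωB97M-V/def2-TZVP//B3LYP-D3(BJ)/def2-SVP in the gas phase for the amino member, 76.8 kcal/mol, is lower than that for the 2-aminopropan-2-yl member, 91.8 kcal/mol.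

B: And the size of the difference?

A: The blind forecast of 4.0 kcal/mol for the gap by which the 2-aminopropan-2-yl member would lie below the other, both barriers taken in electronic energy above the minimum at the reactant end of the path at ωB97M-V/def2-TZVP//B3LYP-D3(BJ)/def2-SVP in the gas phase, came out 19.0 kcal/mol too large. Stated from one member to the other, the barrier in electronic energy above the minimum at the reactant end of the path at ωB97M-V/def2-TZVP//B3LYP-D3(BJ)/def2-SVP in the gas phase of the 2-aminopropan-2-yl member lies 15.0 kcal/mol above that of the amino member.

B: Then the transition states. The new bond is the one to ask about.

A: In the optimised saddle points, C2-N4 at the transition state of the amino member, 1.79 Å, is shorter than that bond at the transition state of the 2-aminopropan-2-yl member, 1.90 Å. As for the place on the path, the transition state of the amino member is central, and the transition state of the 2-aminopropan-2-yl member is early.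

B: What charge sits on the two atoms that join?

A: For these, charges are IAO charges and bond orders are Wiberg bond orders in the IAO basis, at B3LYP-D3(BJ)/def2-SVP. At the carbon end, the charge on C2 at the transition state of the amino member, 0.47 e, is more positive than that at the transition state of the 2-aminopropan-2-yl member, 0.44 e. At the nitrogen end, the charge on N4 at the transition state of the amino member, -0.32 e, and that at the transition state of the 2-aminopropan-2-yl member, -0.31 e, are about the same.

B: Where does the step end?

A: At the bicyclic products, the reaction energy in electronic energy between the minima at the two ends of the path at ωB97M-V/def2-TZVP//B3LYP-D3(BJ)/def2-SVP in the gas phase for the 2-aminopropan-2-yl member, 68.1 kcal/mol, is higher than that for the amino member, 67.0 kcal/mol.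

B: Does the C2-N4 distance at the transition state go along with the barrier here?

A: In this pair the lower barrier in electronic energy above the minimum at the reactant end of the path at ωB97M-V/def2-TZVP//B3LYP-D3(BJ)/def2-SVP in the gas phase goes with the shorter C2-N4 distance at the transition state.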